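Student: How close can someone get to the barrier and the transition-state geometry of this double hydrogen transfer from the drawn structures alone?

Let us begin with what the forecaster could see. It had the two reactants, the two products, the list of bonds that change, and the method that was going to be applied. It saw no energy, no length and no charge from the calculation. The reaction is `[BH3-:1][NH3+:6].C[CH:2]=[O:5]>>[BH2:1][NH2:6].C[CH2:2][OH:5]`. To fix the names, partner A is `[BH3-:1][NH3+:6]`, which bears B1, N6, H6 and H1, and partner B is `C[CH:2]=[O:5]`, which bears C2 and O5. Reading the drawing is simple. H1 leaves boron as B1-H1 breaks, and H1-C2 forms at the carbonyl carbon. H6 leaves nitrogen as H6-N6 breaks, and H6-O5 forms at the carbonyl oxygen. The products are `BN` and `CCO`.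

From that drawing the forecaster reasoned as follows. It pictured both hydrogens moving in a single cyclic event, H1 as a hydride and H6 as a proton. The forecaster thought that the hydride transfer should carry the main electronic reorganisation. It reasoned that the oxygen would become basic only as negative charge gathered on it, so the proton was expected to move after the hydride. For the geometry, the forecaster expected B1-H1 to be clearly stretched at the saddle point, and it expected H6-O5 to be still long there. On the energy, the forecaster argued that the methyl group on the carbonyl carbon should make hydride attack slightly harder. It also thought that bending the boron-hydrogen bond toward carbon would have a cost, and that a neutral transfer without catalyst should carry a typical barrier for its kind. The forecaster judged that one coordinate would be about midway and the other short of that, so it expected a central transition state.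

Now to the optimised saddle point, taking the geometry bond by bond. On the boron side, the structure has a B1-H1 distance of 1.23 Å at the reactant end of the path and a B1-H1 distance of 1.36 Å at the transition state. The forecast of 1.40 Å for B1-H1 came out 0.04 Å too long, which counts as a hit. On the oxygen side, the hydrogen coming from nitrogen is found with an H6-O5 distance of 1.34 Å, to be set beside an H6-O5 distance of 0.97 Å at the product end of the path. As to this contact, the blind forecast of 1.45 Å for H6-O5 at the transition state came out 0.11 Å too long, which counts as a hit.

How far have the bonds themselves changed? A convention is needed here: charges are IAO charges and bond orders are Wiberg bond orders in the IAO basis, at B3LYP-D3(BJ)/def2-SVP. For the hydride pair, B1-H1 stands at 45% of its change in bond order at the transition state, and H1-C2 stands at 43% of its change in bond order. For the proton pair, H6-N6 stands at 29% of its change in bond order, and H6-O5 stands at 30% of its change in bond order. Over the whole set, on average the four forming and breaking bonds stand at 37% of their change in bond order. Concerning the place of the saddle point along the path, the blind forecast that the transition state would be central does not hold: the transition state is early.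

What remains is the height. Here is how energies are quoted: the level is ωB97M-V/def2-TZVP//B3LYP-D3(BJ)/def2-SVP in the gas phase and the energies are given in electronic energy, unless something else is named; a barrier is counted from the separated molecules. At the level of the geometry itself, the calculation splits the climb into parts: the 20.6 kcal/mol of electronic energy to distort partner A, the 13.6 kcal/mol of electronic energy to distort partner B and the electronic interaction energy of -34.8 kcal/mol between them add up to the barrier of -0.6 kcal/mol in electronic energy above the separated molecules at B3LYP-D3(BJ)/def2-SVP in the gas phase. With the energy refined on that same geometry, the saddle point carries a barrier in electronic energy above the separated molecules at ωB97M-V/def2-TZVP//B3LYP-D3(BJ)/def2-SVP in the gas phase that comes to 5.2 kcal/mol. The blind forecast of 21.0 kcal/mol for the barrier in electronic energy above the separated molecules at ωB97M-V/def2-TZVP//B3LYP-D3(BJ)/def2-SVP in the gas phase came out 15.8 kcal/mol too high.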